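Two bonds have to break in `FC(F)(F)[c:7]1[n:2][n:1][n:4](C2CC2)[n:8]1>>FC(F)(F)[C:7]#[N+:8][N-:4]C1CC1.[N:2]#[N:1]`: C7-N2 and N4-N1. Nothing has to be made from scratch, since every bond in the products already links the same two atoms in the starting ring.

The starting material `FC(F)(F)[c:7]1[n:2][n:1][n:4](C2CC2)[n:8]1` is a tetrazole, a five-membered ring of one carbon and four nitrogens. Walk round it from the carbon: C7 is bonded to N2, N2 to N1, N1 to N4, N4 to N8, and N8 back to C7. C7 carries the trifluoromethyl group and N4 carries the cyclopropyl group, and these two ring atoms share N8 as a neighbour.

Cut the ring at C7-N2 and at N4-N1 and it falls into two parts. One part is the pair N1 and N2, which leaves as dinitrogen, `[N:2]#[N:1]`, and N1-N2 ends as the triple bond of that small molecule. The other part is the chain of C7, N8 and N4 with both substituents still on it, the nitrile imine `FC(F)(F)[C:7]#[N+:8][N-:4]C1CC1`. As drawn, C7-N8 ends as a triple bond, N8 carries the plus charge, N4 carries the minus charge, and N8-N4 joins those two charged centres.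

Now count neighbours. N4 starts with three, namely N1, N8 and the cyclopropyl carbon, and ends with two. C7 also starts with three and ends with two, N8 and the trifluoromethyl carbon. N8 keeps its two neighbours throughout. All five bonds of the ring change in this step: two break, and three stay on between the same atoms. The three-membered cyclopropyl ring and the trifluoromethyl group stay as drawn.

Anyone wanting this nitrile imine from the tetrazole has one practical question: how high is the barrier to opening the ring?

Each number in a solvent rests on single points at the gas-phase geometries, in electronic energy at B3LYP-D3(BJ)/def2-SVP, and is set against the gas phase; the barrier is counted from the minimum at the reactant end of the path; up to 0.5 kcal/mol counts as about the same. The calculation finds a barrier of 43.9 kcal/mol in the gas phase. The conductor-like model raises the barrier by 3.1 kcal/mol in acetonitrile and raises it by 1.7 kcal/mol in toluene. SMD raises the barrier by 4.2 kcal/mol in acetonitrile and raises it by 2.4 kcal/mol in toluene. For acetonitrile SMD leaves the barrier 1.1 kcal/mol above the conductor-like model's, the larger of the two gaps between the models. Charges are IAO charges. The labelled atoms are C7, N2, N1, N4 and N8, the atoms of the tetrazole ring as drawn; at them C7-N2 and N4-N1 break, while C7-N8, N1-N2 and N8-N4 change in bond order. At the transition state the labelled atoms bear 0.57 e less charge, signs aside, than at the reactant end of the path. In every 100 steps computed alike whose labelled atoms bear over 0.10 e less charge, signs aside, at the transition state, acetonitrile in the conductor-like model lowers the barrier in 31, raises it in 34 and leaves it about the same in 35: this step belongs to the 34 with the higher barrier; in SMD acetonitrile raises this step's barrier.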